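`[CH2:8]=[S+:9][O-:7].C/[CH:6]=[CH:2]\c1cccc(C#N)c1`

The alkene is the place to look: C6 carries a methyl group, and C2 carries a benzene ring with a cyano group meta to the alkene. The partner has a methylene end, C8, and an oxygen end, O7, with S9 between them. Here is the reaction as drawn: `[CH2:8]=[S+:9][O-:7].C/[CH:6]=[CH:2]\c1cccc(C#N)c1>>C[C@H:6]1[CH2:8][S:9][O:7][C@H:2]1c1cccc(C#N)c1`. The step drawn here, read from left to right, is a 1,3-dipolar cycloaddition of a sulfine (a thiocarbonyl oxide) to an alkene.

Reading the two sides, two bonds form, C8-C6 and O7-C2. C6-C2 drops to a single bond, and so does C8-S9. The atoms C6, C8, S9, O7 and C2 end up in a five-membered ring, where the methyl group stays on C6 and the cyano-bearing ring stays on C2.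

For anyone planning around this step, the barrier is the number to ask about. The saddle point and the minima on both sides were optimised at B3LYP-D3(BJ)/def2-SVP, and each other level here is a single point on those geometries. At the saddle point the reacting atoms form a ring of five atoms, and the shape is exo, with the methyl group as the reference. How high is the barrier at that level? What does each other level do to that number?

Energies are given in electronic energy at B3LYP-D3(BJ)/def2-SVP in the gas phase, unless something else is named, and a barrier is counted from the separated molecules. Take the basis set first: going from B3LYP-D3(BJ)/def2-SVP to B3LYP-D3(BJ)/def2-TZVP//B3LYP-D3(BJ)/def2-SVP, in electronic energy in the gas phase, raises the barrier, counted from the separated molecules, by 7.0 kcal/mol. Next, on the same geometries, going from B3LYP-D3(BJ)/def2-SVP to M06-2X/6-31G(d)//B3LYP-D3(BJ)/def2-SVP, in electronic energy in the gas phase, raises the barrier, counted from the separated molecules, by 4.9 kcal/mol. Third in line, going from B3LYP-D3(BJ)/def2-SVP to ωB97M-V/def2-TZVP//B3LYP-D3(BJ)/def2-SVP, in electronic energy in the gas phase, raises the barrier, counted from the separated molecules, by 11.6 kcal/mol. The remaining two levels share a name and differ in basis set: going from B3LYP-D3(BJ)/def2-SVP to ωB97X-D/6-311+G(d,p)//B3LYP-D3(BJ)/def2-SVP, in electronic energy in the gas phase, raises the barrier, counted from the separated molecules, by 7.3 kcal/mol, and going from B3LYP-D3(BJ)/def2-SVP to ωB97X-D/def2-TZVP//B3LYP-D3(BJ)/def2-SVP, in electronic energy in the gas phase, raises the barrier, counted from the separated molecules, by 12.9 kcal/mol.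

Now for the barriers themselves, since a barrier for this step always comes with a level attached. Set side by side, on the geometries optimised at B3LYP-D3(BJ)/def2-SVP, the saddle point's and those of the minima on both sides, the barrier in electronic energy above the separated molecules in the gas phase comes to 9.9 kcal/mol at B3LYP-D3(BJ)/def2-SVP, 16.9 kcal/mol at B3LYP-D3(BJ)/def2-TZVP, 14.8 kcal/mol at M06-2X/6-31G(d), 21.5 kcal/mol at ωB97M-V/def2-TZVP, 17.2 kcal/mol at ωB97X-D/6-311+G(d,p) and 22.8 kcal/mol at ωB97X-D/def2-TZVP.

What about the far end of the step, the five-membered ring against the two starting molecules? The geometry's own level has a reaction energy of -44.7 kcal/mol in electronic energy between the separate, relaxed molecules of the two sides at B3LYP-D3(BJ)/def2-SVP in the gas phase. The basis set change brings a reaction energy of -26.8 kcal/mol in electronic energy between the separate, relaxed molecules of the two sides at B3LYP-D3(BJ)/def2-TZVP//B3LYP-D3(BJ)/def2-SVP in the gas phase. The next two levels in the same order give a reaction energy of -53.4 kcal/mol in electronic energy between the separate, relaxed molecules of the two sides at M06-2X/6-31G(d)//B3LYP-D3(BJ)/def2-SVP in the gas phase and then a reaction energy of -36.4 kcal/mol in electronic energy between the separate, relaxed molecules of the two sides at ωB97M-V/def2-TZVP//B3LYP-D3(BJ)/def2-SVP in the gas phase. The pair that share a name come out with a reaction energy of -44.3 kcal/mol in electronic energy between the separate, relaxed molecules of the two sides at ωB97X-D/6-311+G(d,p)//B3LYP-D3(BJ)/def2-SVP in the gas phase and a reaction energy of -32.7 kcal/mol in electronic energy between the separate, relaxed molecules of the two sides at ωB97X-D/def2-TZVP//B3LYP-D3(BJ)/def2-SVP in the gas phase.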